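Which bonds have to be made in `[CH2:6]=[N+:9]=[N-:4].COC(=O)[C:3]#[C:7]C(F)(F)F>>COC(=O)[C:3]1=[C:7](C(F)(F)F)[N:4]=[N:9][CH2:6]1`? C6-C3 and N4-C7 are the two new bonds, and no atom leaves either molecule.

As drawn, from left to right, this step is a 1,3-dipolar cycloaddition of a diazo compound to an alkyne.

Now take the two molecules one at a time. What is `[CH2:6]=[N+:9]=[N-:4]`? It is diazomethane, a chain of three heavy atoms: C6, N9, N4. C6 is a methylene end with two hydrogens and a double bond to N9. N9, the middle atom, carries a formal plus charge and has a second double bond, to N4. N4 is the other end of the chain, bears no further substituent and carries a formal minus charge.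

And `COC(=O)[C:3]#[C:7]C(F)(F)F`? Here a triple bond joins C3 and C7, and neither of these carbons has a hydrogen. C3 bears the methyl ester group, attached through its carbonyl carbon, and C7 bears the trifluoromethyl group.

Which end of the chain meets which alkyne carbon? The drawing answers that. C6 forms its new bond to C3, the carbon with the ester group, and N4 forms its new bond to C7, the carbon with the trifluoromethyl group. N9 takes no new partner. At the saddle point the reacting atoms C6, N9, N4, C7 and C3 form a ring of five atoms.

Which old bonds change as drawn? C6-N9 drops to a single bond, and C3-C7 drops to a double bond. The link between the two nitrogens is drawn as a double bond on both sides of the arrow.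

The product `COC(=O)[C:3]1=[C:7](C(F)(F)F)[N:4]=[N:9][CH2:6]1` is one neutral ring of five atoms, closed by the new bonds: C6 is a ring methylene with its two hydrogens, C3 and C7 share the ring's carbon-carbon double bond and carry the ester group and the trifluoromethyl group, and N4 and N9 are ring nitrogens free of formal charge.

B3LYP-D3(BJ)/def2-SVP for energies, geometries and harmonic frequencies alike, ideal gases at 298.15 K and 1 atm each; in this class two molecules meet at the saddle point, and barriers count from the separated molecules. The Gibbs free energy of activation is the electronic barrier plus the changes in zero-point energy and thermal enthalpy, plus the entropy term, which is minus the temperature times the change in entropy. 5.5 kcal/mol in electronic energy, 18.9 kcal/mol in free energy: a correction of +13.4 kcal/mol. Two molecules become one unit at the saddle point, so free motion turns into vibration: the entropy term alone comes to +12.7 kcal/mol. 227 reactions of the class are counted: their median correction is +12.8 kcal/mol, and four of five run from +11.6 kcal/mol to +14.4 kcal/mol; here it lies inside that range. For a further reaction of the class: its electronic barrier plus 12.8 kcal/mol, margin 1.6 kcal/mol: enough in at least four of five counted reactions. Here: 18.3 kcal/mol by the sum, 18.9 kcal/mol by the calculation: 0.6 kcal/mol apart, inside the margin.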